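`[CH2:4]=[N+:5]=[N-:8].C[C:1]([N+](=O)[O-])=[CH2:7]>>C[C:1]1([N+](=O)[O-])[CH2:4][N:5]=[N:8][CH2:7]1`

`[CH2:4]=[N+:5]=[N-:8].CS(=O)(=O)[C:1](C)=[CH2:7]>>CS(=O)(=O)[C:1]1(C)[CH2:4][N:5]=[N:8][CH2:7]1`

The two reactions shown share their class: either one, taken from left to right as drawn, is a 1,3-dipolar cycloaddition of a diazo compound to an alkene.

Same in both: the diazo compound on the left, with methylene carbon C4 bonded to N5 and N5 bonded to terminal N8, a formal plus on N5 and a formal minus on N8. Its partner on the left, in the nitro member and in the methylsulfonyl member alike, is an alkene whose C1 carries a methyl group and is double-bonded to the methylene carbon C7. On the right each member has one molecule, a ring of five atoms running C1, C4, N5, N8, C7 and back to C1, with the formal charges of the diazo unit gone. Two bonds are new on the right: C4-C1 and N8-C7. C4-N5 drops to a single bond, and C1-C7 drops to a single bond. Neither pair of atoms comes apart. Now the one change of group. In the nitro member a nitro group stands on C1, attached through its nitrogen; in the methylsulfonyl member a methylsulfonyl group stands there, attached through its sulfur. Either way the group sits directly on an atom whose bonds change: on the left on the alkene carbon C1, on the right on the ring carbon C1, bonded to both C4 and C7.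

A difference of 1.0 kcal/mol or less is too close to call; above that, the lower reaction energy is the more negative or less positive one; the four numbers rest on the structures optimised in the gas phase; either member's reaction energy is a difference between the separate, relaxed molecules of the two sides: right-hand side less left-hand side; neither the kind of energy nor the level changes: each number is an electronic reaction energy at B3LYP-D3(BJ)/def2-SVP.

In the gas phase the reaction energy of the nitro member is -33.1 kcal/mol and that of the methylsulfonyl member -35.9 kcal/mol; the two differ by 2.8 kcal/mol, with the methylsulfonyl member the lower.

In a conductor-like polarizable continuum model of toluene, -34.1 kcal/mol is computed as the reaction energy of the nitro member, -36.6 kcal/mol as that of the methylsulfonyl member; the methylsulfonyl member's reaction energy is the lower of the two, by 2.5 kcal/mol.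

On paper, the methylsulfonyl member's reaction forwards and the nitro member's backwards add up to an exchange, whose energy is the methylsulfonyl member's reaction energy less the nitro member's.

Putting the conductor-like model of toluene in place of the gas phase shifts the nitro member's reaction energy by -1.0 kcal/mol and the methylsulfonyl member's by -0.7 kcal/mol; the difference reads -2.8 kcal/mol in the gas phase and -2.5 kcal/mol in the conductor-like model of toluene and so changes by 0.3 kcal/mol.

For this class the count runs over 132 pairs, which draw on 150 reactions: by size, reaction energies shift by 0.9 kcal/mol in the median and differences change by 0.3 kcal/mol; eight in ten differences change by no more than 0.7 kcal/mol; of 92 pairs with a lower member in the gas phase, that member is still the lower in the conductor-like model of toluene in 88, the other one in none, and the call is too close in 4; that count includes this pair.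

For a pair of the class that was not counted, the difference in the gas phase serves as the estimate in the conductor-like model of toluene, to within 0.7 kcal/mol eight times out of ten; of the 92 ranked pairs the ranking survives in 88; single reaction energies are shifted at least twice as much, 0.9 kcal/mol against 0.3 kcal/mol in the median; whether the continuum model is right in itself, these counts do not say.

In this pair the difference changes by 0.3 kcal/mol, within the rule's 0.7 kcal/mol; in the gas phase as in the conductor-like model of toluene, the lower reaction energy belongs to the methylsulfonyl member.

How often such an estimate holds was counted on some computed cases of the class; for further cases it may hold less often.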